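Student: What changes between the two sides of `C[C@:1]1(Cl)[CH:7]=[CH:5][O:3]1>>C/[C:1](Cl)=[CH:7]\[CH:5]=[O:3]`?

Tutor: Start at the atoms that react. C1 carries a methyl group and a chlorine atom, and C5 and C7 each carry one hydrogen. As drawn, from left to right, this step is a four-electron ring opening of a 2H-oxete.

The molecule on the left is a four-membered ring of one oxygen and three carbons, with one double bond in the ring. The molecule on the right is an open chain: an aldehyde whose chain also holds a carbon-carbon double bond, with the chlorine on that double bond. O3-C1 breaks, and the ring is gone. C5-C7, double in the ring, drops to a single bond. O3-C5 rises to a double bond, the carbonyl of the aldehyde. C7-C1 rises to a double bond. C1, a stereocentre on the left, is an alkene carbon on the right, and as drawn its methyl group stands cis to C5 across C7-C1.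

Geometries, harmonic frequencies and energies are all computed at B3LYP-D3(BJ)/def2-SVP in the gas phase; throughout this class one molecule becomes another; both reaction energies are taken between the reactant and the product, each at its lowest located minimum, the reactant side's energy being taken off the product side's. This step's reaction energy is -29.5 kcal/mol in electronic energy and -29.8 kcal/mol with zero-point energy: a correction of -0.3 kcal/mol. With the count of molecules unchanged no vibration is won from free motion or lost to it; each vibration holds zero-point energy even at absolute zero, and the correction comes from how stiff the vibrations are on either side. Over 14,077 computed steps of every class in which one molecule becomes another (up to 26 non-hydrogen atoms), the corrections centre on a median of 0.0 kcal/mol, with four in five between -0.9 kcal/mol and +1.8 kcal/mol; a step of an unknown class can go by its electronic reaction energy alone, give or take 1.8 kcal/mol. -0.5 kcal/mol is the median correction of 319 counted steps of this one class; four in five of them lie from -0.9 kcal/mol to -0.2 kcal/mol; this step's own correction lies inside that range. The finer rule puts the reaction energy with zero-point energy of a further step of the class at its electronic reaction energy less 0.5 kcal/mol, margin 0.4 kcal/mol, that range's farthest reach from its median; such a margin covers the correction alone and says nothing of how accurate either reaction energy is. Here the rule by the count of molecules leaves -29.5 kcal/mol as it stands, and the calculation gives -29.8 kcal/mol: a gap of 0.3 kcal/mol, inside that rule's margin of 1.8 kcal/mol. By the class's rule the estimate is -29.5 kcal/mol less 0.5 kcal/mol, or -30.0 kcal/mol: a gap of 0.2 kcal/mol to the computed -29.8 kcal/mol, inside that rule's margin of 0.4 kcal/mol; here the class's rule comes nearer.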